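Three reactants stand on the left of this step and three products on the right: `c1c2c([C@@H]([C@H](C(C)(C)O2)[OH:1])Nc2ccccc2)cc(c1)C#N.c1c[n+:2](ccc1N1CCCC1)[C:6](C(C)C)=O.C(C)([O-:4])=O>>N#Cc1cc2c(OC([C@@H]([C@H]2Nc2ccccc2)[O:1][C:6](C(C)C)=O)(C)C)cc1.[OH:4]C(=O)C.C1CCCN1c1cc[n:2]cc1`.

The forecaster thought of the ions first and pictured a tight ion pair in the gas phase. Charge attraction should hold this pair strongly together. Acetate should stand ready to act, and little reorganisation should be needed.

What do the drawn structures give? The substrate carries H1 on O1. The isobutyryl pyrrolidinopyridinium joins its acyl carbon C6 to the ring nitrogen N2, which bears the formal positive charge. The acetate bears the formal negative charge on O4. Two bonds form, O1-C6 and H1-O4, and two break, C6-N2 and O1-H1. All three products are neutral.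

Where should the proton stand at the transition state? The forecaster expected one single event with uneven bond changes. The forecaster mistakenly reasoned that forming O1-C6 should make O1 alkoxide-like, whereas forming that bond in itself makes the oxygen oxonium-like and its proton more acidic. The forecaster argued that a bare alkoxide would be a much stronger base than acetate in the gas phase. The stronger base tends to keep the proton, but the forecaster ran this rule backwards and concluded that H1 should move substantially towards O4. The proton should lie past the midpoint on the acetate side, with H1-O4 only somewhat stretched beyond a normal hydroxyl bond and O1-H1 the longer of the two.

What should the barrier be? The forecaster reasoned that quenching charge should help as the neutral products form. The forecaster thought that the ions should remain largely bound at the transition state. The forecaster weighed these two effects and inferred a figure for the barrier.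

In kind, the step is an acyl transfer from an acyl pyridinium ion to an alcohol, with a carboxylate taking the proton.

Both energies and geometries were produced by a neural network potential, OrbMol v2. The potential was built to copy ωB97M-V with def2-TZVPD. Every electronic energy includes a correction from a small network trained on like steps at the potential's target DFT level. Barriers count from the minimum on the reactant side, in gas-phase electronic energy; at the reactant end the molecules form a single complex.

How large is the barrier? The calculation returns an 8.9 kcal/mol barrier. The blind forecast of 11.0 kcal/mol for the barrier proved 2.1 kcal/mol too high. The step as a whole carries a reaction energy of -22.6 kcal/mol, between the two end minima, with the products together as one complex. The barrier starts from one conformer and arrangement of the partners, and a lower one may exist.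

What of the bonds at the acyl carbon? The bond to the alcohol oxygen appears as O1-C6 at 2.09 Å in the transition state, set beside O1-C6 of length 1.36 Å at the end of the path. The bond to the ring nitrogen shows C6-N2 at 1.48 Å at the start of the path and C6-N2 at 1.52 Å in the transition structure. Wiberg bond orders were computed with GFN2-xTB. These two bonds carry an O1-C6 bond order of 0.30 at the transition state and a C6-N2 bond order of 0.83.

Now the proton. On the alcohol side the computation shows O1-H1 measuring 1.00 Å at the start of the path and O1-H1 at 1.45 Å in the transition state. The guess of 1.33 Å for O1-H1 turned out 0.12 Å too short. That same bond carries an O1-H1 bond order of 0.19.

The acetate side remains. The bond to O4 has an H1-O4 bond order of 0.64. The optimised products show H1-O4 of length 0.98 Å at the path's end. The proton's distance to O4 comes out as H1-O4 at 1.06 Å in the transition state. The guess of 1.12 Å for H1-O4 proved 0.06 Å too long. Zero-point energy is not part of the electronic energies, and a hydrogen moves in this step. At the end of this path the pyridine has left the carbon; a shallow tetrahedral adduct on the way is not ruled out at the reference level.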